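A: The problem is the step `[H]/[N:9]=[CH:7]/CN[C:2](C)([OH:8])[CH2:4]O>>C[C:2](NC[CH:7]([NH2:9])[CH2:4]O)=[O:8]`. How high is the barrier, and what kind of transition state, judged by how far the bonds have changed, does it have? The level is B3LYP-D3/TZVP in the gas phase and the energies are given in electronic energy, unless something else is named; a barrier is counted from the reactant as the data set optimised it on its own. Bond orders and charges are ours, at B3LYP-D3(BJ)/def2-SVP on the geometries of the RGD1 data set; the energies are that set's own, at B3LYP-D3/TZVP; the set assigned the saddle point to this reaction with a trained classifier, and it reports no path followed from it at a DFT level.

B: Read the structures for me.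

A: In the reactant, C2 carries a methyl group, the amine nitrogen, the hydroxyl group made of O8 and H8, and the hydroxymethyl carbon C4. At the other side of the chain stands the imine, C7 doubly bonded to N9. In the product, C2 is an amide carbonyl carbon, C4 sits on C7, and N9 is an amino nitrogen that holds the former H8.

B: So which bonds change?

A: C7-C4 forms and N9-H8 forms. C4-C2 breaks and O8-H8 breaks. C2-O8 rises to a double bond, and C7-N9 drops to a single bond. The six reacting atoms C2, O8, H8, N9, C7 and C4 make a ring at the saddle point.

B: Two things change hands within that ring, a hydrogen and a carbon group. How far has each come at the saddle point?

A: A word on the measures: the bond orders are of Wiberg's kind, in the IAO basis and the charges are IAO charges, at B3LYP-D3(BJ)/def2-SVP on the data set's geometries. For the hydrogen, O8-H8 stands at 82% of its change in bond order at the transition state, and N9-H8 stands at 81% of its change in bond order. For the carbon group, C4-C2 stands at 48% of its change in bond order, and C7-C4 stands at 24% of its change in bond order.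

B: How does the hydrogen compare with the carbon bonds?

A: O8-H8 is further along than C4-C2 at the transition state, and at the transition state, C7-C4 is less advanced than N9-H8.

B: What distances go with that?

A: The geometry has 2.40 Å for C7-C4 and 1.05 Å for N9-H8 and 2.11 Å for C4-C2 and 1.71 Å for O8-H8 at the transition state.

B: And the two bonds that change their order?

A: The calculation gives C2-O8 with a bond order of 1.38 and C7-N9 with a bond order of 1.52.

B: What does C4 carry while it sits between its two partners?

A: The calculation gives C4 with a charge of -0.20 e, beside C2 with a charge of 0.35 e and C7 with a charge of 0.08 e.

B: How evenly do the bonds change, and where does the saddle point stand overall?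

A: The calculation gives a synchronicity of 0.74 at the transition state. As to position, on average the four forming and breaking bonds stand at 59% of their change in bond order at the transition state, and the transition state is central.

B: Now the energies. How high is the climb?

A: The calculation gives a 55.5 kcal/mol barrier in electronic energy at B3LYP-D3/TZVP in the gas phase (above the reactant as the data set optimised it on its own).

B: And the balance between the two sides?

A: The calculation gives a reaction energy in electronic energy at B3LYP-D3/TZVP in the gas phase (between the molecules of the two sides, each as the data set optimised it on its own) that comes to -29.0 kcal/mol.

B: Then the way back?

A: For that direction the calculation gives a reverse barrier in electronic energy at B3LYP-D3/TZVP in the gas phase (above the product as the data set optimised it on its own) that comes to 84.4 kcal/mol.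

Answer: a barrier of 55.5 kcal/mol in electronic energy at B3LYP-D3/TZVP in the gas phase (above the reactant as the data set optimised it on its own); a central transition state.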